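`FC(F)(F)[C:2]#[CH:6].c1ccc2c(c1)O[B:4]([Cl:8])O2`

The bonds to be made are C6-B4 and C2-Cl8, and the bond to be broken is B4-Cl8, in the step `FC(F)(F)[C:2]#[CH:6].c1ccc2c(c1)O[B:4]([Cl:8])O2>>FC(F)(F)/[C:2](=[CH:6]/[B:4]1Oc2ccccc2O1)[Cl:8]`.

On the left stand two molecules. The alkyne `[CH:6]#[C:2]C(F)(F)F` carries a trifluoromethyl group on C2 and a hydrogen on C6, and these two carbons are joined by a triple bond. The other reactant is `[Cl:8][B:4]1Oc2ccccc2O1`, in which the boron atom B4 bears the chlorine Cl8 and two oxygens. The ring of that molecule has five members and shares one edge with a benzene ring.

On the right stands one molecule, `FC(F)(F)/[C:2]([Cl:8])=[CH:6]/[B:4]1Oc2ccccc2O1`. Here Cl8 is bound to C2, which keeps the trifluoromethyl group, and B4 is bound to C6, which keeps its hydrogen. B4 has three neighbours on either side of the arrow: two oxygens and Cl8 on the left, two oxygens and C6 on the right. C6-C2 is drawn as a triple bond on the left and as a double bond on the right.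

The step drawn here, read from left to right, is a haloboration of an alkyne, boron and the halogen adding to one side over four centres.

Three matters are open once the drawing is read: the place of the transition state on the path, its height, and the progress of the bond changes there. The numbers need a convention. What follows is electronic energy at B3LYP-D3(BJ)/def2-SVP in the gas phase, with each barrier counted from the complex of the two partners, wherever nothing else is named. Bond orders are Wiberg bond orders in the IAO basis.

Where does the transition state lie on the path? The transition state is reached at 32% of the stretch of the path in which the bonds change. The atoms to look at there are C6, B4, C2 and Cl8. 32% of the way along the stretch of the path in which the bonds change, the electronic energy at B3LYP-D3(BJ)/def2-SVP in the gas phase lies 34.9 kcal/mol above the complex of the two partners; C6-B4 measures 1.73 Å (bond order 0.61), C2-Cl8 measures 2.37 Å (0.32), B4-Cl8 measures 1.93 Å (0.79).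

How high is the barrier? The calculation arrives at a barrier that comes to 34.9 kcal/mol in electronic energy above the complex of the two partners at B3LYP-D3(BJ)/def2-SVP in the gas phase. Beside it stands a barrier that comes to 39.9 kcal/mol in electronic energy above the complex of the two partners at ωB97M-V/def2-TZVP//B3LYP-D3(BJ)/def2-SVP in the gas phase.

How far have the bond changes come at the transition state? Judged by how far the bond changes have come at the transition state, 42% on average (under 40% early, over 60% late), the transition state is central; the per cent of the stretch says where it lies on the way, which is another measure. For the new bond at B4, C6-B4 is further along than C2-Cl8 at the transition state, and C6-B4 is further along than B4-Cl8 at the transition state. The path has a single stage.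

The bonds to look at next are B4-Cl8 and C2-Cl8, with C6-B4 beside them. 98% of the way along the stretch of the path in which the bonds change, the electronic energy at B3LYP-D3(BJ)/def2-SVP in the gas phase lies 9.0 kcal/mol below the complex of the two partners; C6-B4 measures 1.55 Å (bond order 0.94), C2-Cl8 measures 1.75 Å (1.01), B4-Cl8 measures 2.75 Å (0.07). The point at 98% of that stretch is not the path's end: its energy stands 11.5 kcal/mol above the minimum at the product end of the path. The step has a reaction energy that comes to -20.5 kcal/mol in electronic energy between the minima at the two ends of the path at B3LYP-D3(BJ)/def2-SVP in the gas phase.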